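How high is the barrier for `CCO[C:2](O)([OH:4])[CH3:9]>>CCO[C:2](O)=[O:4].[CH4:9]`, and how does its transition state look?

Let us begin with what the forecaster could see, and what it could not. It could see the structures and the bonds that change; it could see no number of the calculation.

Read the drawing first. C2 carries an ethoxy oxygen, a free hydroxyl group, the hydroxyl oxygen O4 with its hydrogen H4, and the methyl carbon C9. O4-H4 breaks, C9-H4 forms, C2-C9 breaks, and C2-O4 rises to a double bond. The methyl carbon departs as methane. The reacting atoms C2, O4, H4 and C9 form a ring of four atoms at the transition state.

The forecaster reasoned that a four-center shift of this sort would be intrinsically costly. It expected a hard journey for the hydrogen from oxygen onto a carbon detaching as an incipient methyl anion. The forecaster mistakenly thought the methyl group would be the worst possible leaving carbon; methyl is a very poor one, but an ethyl anion is less stable still. It reasoned that nothing on a methyl group could delocalize the developing negative charge. On the other side the two oxygens left on C2 should stabilize the forming carbonyl carbon. The forecaster judged that the step should be mildly exothermic. The forecaster concluded that the costs would outweigh this relief. At the transition state it expected the hydrogen roughly midway between O4 and C9. It expected O4-H4 to be stretched and C9-H4 to be the longer of the two. The forecaster concluded that the transition state should sit near the middle of the path, because the step would be mildly exothermic and the hydrogen about midway.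

Now the climb itself. Energies are given in electronic energy at ωB97M-V/def2-TZVP//B3LYP-D3(BJ)/def2-SVP in the gas phase, unless something else is named, and a barrier is counted from the minimum at the reactant end of the path. The calculation gives a barrier of 92.9 kcal/mol in electronic energy above the minimum at the reactant end of the path at ωB97M-V/def2-TZVP//B3LYP-D3(BJ)/def2-SVP in the gas phase. The blind forecast of 68.0 kcal/mol for the barrier in electronic energy above the minimum at the reactant end of the path at ωB97M-V/def2-TZVP//B3LYP-D3(BJ)/def2-SVP in the gas phase was 24.9 kcal/mol too low. Next comes a reaction energy of -10.8 kcal/mol in electronic energy between the minima at the two ends of the path at ωB97M-V/def2-TZVP//B3LYP-D3(BJ)/def2-SVP in the gas phase.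

Take the oxygen side of the hydrogen's journey: the computed geometries have O4-H4 at 0.97 Å at the reactant end of the path, then O4-H4 at 1.07 Å at the transition state. The forecast of 1.30 Å for O4-H4 was 0.23 Å too long. Methane, at the other end of the journey, has C9-H4 at 1.10 Å at the product end of the path, and the optimised saddle structure has C9-H4 at 1.70 Å at the transition state. The forecast of 1.45 Å for C9-H4 was 0.25 Å too short. The bond to the methyl carbon runs from C2-C9 at 1.53 Å at the reactant end of the path to C2-C9 at 2.43 Å at the transition state.

How far has each bond come? Bond orders are Wiberg bond orders in the IAO basis and charges are IAO charges, at B3LYP-D3(BJ)/def2-SVP. The optimised structure has C9-H4 with a bond order of 0.24 at the transition state, O4-H4 with a bond order of 0.62 and C2-C9 with a bond order of 0.45. Beside them stands C2-O4 with a bond order of 1.22. The path runs in one stage. C9-H4 stands at 24% of its change in bond order at the transition state, and O4-H4 stands at 28% of its change in bond order. C2-C9 stands at 53% of its change in bond order. The three forming and breaking bonds have made 35% of their change in bond order on average, with a synchronicity of 0.74 at the transition state. The blind forecast that the transition state would be central does not hold: the saddle point is early.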